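Start with what is drawn. The reactant `CC(=O)O[c:8]1[cH:1]cc[c:11]([O:4][CH2:7][CH:9]=[CH2:6])[cH:2]1` is a benzene ring that carries an allyl ether on C11 and an acetate ester on C8. Between these two oxygen-bearing carbons sits C2, a ring carbon with one hydrogen. The allyl chain runs from O4 through the methylene C7 and the middle carbon C9 out to the terminal alkene carbon C6. In the product `CC(=O)O[C:8]1=[CH:1]C=C[C:11](=[O:4])[C@@H:2]1[CH2:6][CH:9]=[CH2:7]` the chain has turned round: C2-C6 forms, O4-C7 breaks, the allyl double bond moves from C6-C9 to C7-C9, C11 is now the carbon of a ketone, and C2 is a saturated carbon holding the allyl group. The ring is drawn as a cyclohexadienone that still bears the ester on C8. The six atoms O4, C11, C2, C6, C9 and C7 make up the ring of the transition state, which has the chair shape.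

What would one expect from these structures alone? The forecaster reasoned that the new bond has to be made at a carbon flanked by two oxygen-bearing carbons, and it thought that the ester would leave C2 a poorer partner for the allyl end. Both points should push the barrier somewhat above that of an allyl aryl ether lacking the ester. The forecaster judged that giving up the benzene ring would make the step cost energy, and it expected a central transition state. The forecaster argued that the growing carbonyl at C11 would ease the cleavage of the ether bond, while the making of the carbon-carbon bond would have to pay for the lost benzene ring. The cleavage was expected to run in front of the bond making. The forecaster pictured both changes inside a single event, and it expected no intermediate.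

Now to the computed path, taken from the ether end. Two conventions are needed: what follows is electronic energy at B3LYP-D3(BJ)/def2-SVP in the gas phase wherever nothing else is named, with each barrier counted from the minimum at the reactant end of the path, and bond orders are Wiberg bond orders in the IAO basis. The place to look is the pair of bonds at the two ends of the allyl chain. 25% into the stretch of the path in which the bonds change, the electronic energy at B3LYP-D3(BJ)/def2-SVP in the gas phase stands at 25.7 kcal/mol above the minimum at the reactant end of the path; C2-C6 is 2.48 Å long (bond order 0.11), O4-C7 is 1.81 Å long (0.63). Next comes the top of the path. The climb comes out as a barrier in electronic energy above the minimum at the reactant end of the path at B3LYP-D3(BJ)/def2-SVP in the gas phase that comes to 33.5 kcal/mol. A single-point energy on the same geometry gives a barrier in electronic energy above the minimum at the reactant end of the path at ωB97M-V/def2-TZVP//B3LYP-D3(BJ)/def2-SVP in the gas phase that comes to 39.1 kcal/mol. On the height, the blind forecast of 32.0 kcal/mol for the barrier in electronic energy above the minimum at the reactant end of the path at B3LYP-D3(BJ)/def2-SVP in the gas phase lies 1.5 kcal/mol under the calculated value and counts as a hit. As to where the top sits, the blind forecast that the transition state would be central holds: judged by how far the bond changes have come, the transition state is central.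

What remains is the dienone side, where the question is how C6 stands to C2 and how C7 stands to O4. 96% into the stretch of the path in which the bonds change, the electronic energy at B3LYP-D3(BJ)/def2-SVP in the gas phase stands at 20.0 kcal/mol above the minimum at the reactant end of the path; C2-C6 is 1.67 Å long (bond order 0.86), O4-C7 is 2.51 Å long (0.04). For the sequence of the two bonds, the blind forecast that O4-C7 would change before C2-C6 along the path holds: along the path C2-C6 lags behind O4-C7. The forecast that the path would run in one stage holds: the path has a single stage.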